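`CCOC(=O)[C@H:2]1[CH:1]=[N:5][CH2:6]1>>CCOC(=O)/[CH:2]=[CH:1]\[N:5]=[CH2:6]`

`FC(F)(F)[C@@H:2]1[CH:1]=[N:5][CH2:6]1>>FC(F)(F)/[CH:2]=[CH:1]\[N:5]=[CH2:6]`

The pair shown is made of two reactions of a single class: from left to right as drawn, a four-electron ring opening of a 1-azetine each time.

The ethoxycarbonyl member and the trifluoromethyl member share one core: on the left-hand side of each stands a four-membered ring with one nitrogen in it, and on the right-hand side an open chain. Walk round the ring on the left and you meet C2, C1, N5 and C6, then C2 again, with the double bond at C1-N5. Between the two sides, C2-C6 breaks. C2-C1 rises to a double bond, N5-C6 rises to a double bond, and C1-N5 drops to a single bond. The chain reads C2, C1, N5, C6, with C6 as a methylene end. The one group that differs sits on C2, an atom whose bonds change: ethoxycarbonyl in the ethoxycarbonyl member, trifluoromethyl in the trifluoromethyl member. On the right-hand side it sits on C2 too, now a carbon of the C2-C1 double bond.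

What is compared throughout is the electronic reaction energy in the gas phase; the four numbers rest on the structures optimised at B3LYP-D3(BJ)/def2-SVP; two reaction energies within 1.0 kcal/mol of each other are too close to call; otherwise the more negative one is named as the lower; both reaction energies are defined alike: the difference between the reactant and the product, each at its lowest located minimum, with the left-hand side subtracted.

At B3LYP/def2-SVP, -9.8 kcal/mol is computed as the reaction energy of the ethoxycarbonyl member, -4.7 kcal/mol as that of the trifluoromethyl member: a difference of 5.1 kcal/mol, and the ethoxycarbonyl member lies lower.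

The reaction energies at B3LYP-D3(BJ)/def2-SVP are -10.1 kcal/mol (the ethoxycarbonyl member) and -4.3 kcal/mol (the trifluoromethyl member): the ethoxycarbonyl member is lower in reaction energy by 5.8 kcal/mol.

Run the trifluoromethyl member's reaction forwards and the ethoxycarbonyl member's backwards, on paper: the energy of that exchange is the trifluoromethyl member's reaction energy less the ethoxycarbonyl member's.

The shifts from B3LYP/def2-SVP to B3LYP-D3(BJ)/def2-SVP are -0.3 kcal/mol (the ethoxycarbonyl member) and +0.4 kcal/mol (the trifluoromethyl member); the difference reads +5.1 kcal/mol at B3LYP/def2-SVP and +5.8 kcal/mol at B3LYP-D3(BJ)/def2-SVP and so changes by 0.7 kcal/mol.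

In this class, where 399 pairs of 336 reactions are counted, 0.3 kcal/mol is the median size of a difference's change, 1.0 kcal/mol that of a reaction energy's shift; in eight pairs out of ten the change is 0.7 kcal/mol or less; a lower member can be named at B3LYP/def2-SVP in 312 pairs: at B3LYP-D3(BJ)/def2-SVP the same member is lower in 297, the other in 1, and the call is too close in 14; that count includes this pair.

For one more pair from the class, take the difference at B3LYP-D3(BJ)/def2-SVP to be its value at B3LYP/def2-SVP: within 0.7 kcal/mol of that value eight times out of ten; the lower member stays the lower in 297 of 312 pairs that can be ranked; single reaction energies are shifted at least twice as much, 1.0 kcal/mol against 0.3 kcal/mol in the median; the accuracy of either level is not what these counts test.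

This pair's own difference changes by 0.7 kcal/mol between the two settings, within the rule's 0.7 kcal/mol; and the ethoxycarbonyl member keeps the lower reaction energy from B3LYP/def2-SVP to B3LYP-D3(BJ)/def2-SVP.

How often such an estimate holds was counted on some computed cases of the class; for further cases it may hold less often.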